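I start from the drawing. `O=[C:5]=[C:3](Cl)Cl` has C5 as its carbonyl carbon, double-bonded to oxygen and to C3. C3 carries two chlorines. `N#CC[C:1]#[C:7]C(F)(F)F` has a triple bond between C1 and C7. C1 carries a cyanomethyl group, a methylene with the cyano group on it. C7 carries a trifluoromethyl group. C1, C3, C5 and C7 are the four reacting carbons. Each molecule brings two carbons with different groups, and that gives two ways of joining them.

I name each way by what reaches the carbonyl carbon. C1 is the lighter-group carbon, and C7 is the heavier-group carbon. The lighter-group carbon to carbonyl carbon path is `O=[C:5]=[C:3](Cl)Cl.N#CC[C:1]#[C:7]C(F)(F)F>>N#CC[C:1]1=[C:7](C(F)(F)F)[C:3](Cl)(Cl)[C:5]1=O`. Here C5-C1 forms and C3-C7 forms. The heavier-group carbon to carbonyl carbon path is `O=[C:5]=[C:3](Cl)Cl.N#CC[C:1]#[C:7]C(F)(F)F>>N#CC[C:1]1=[C:7](C(F)(F)F)[C:5](=O)[C:3]1(Cl)Cl`. Here C5-C7 forms and C3-C1 forms. Each product is drawn with a four-membered ring. The carbonyl group ends up beside the carbon with the cyanomethyl group in one product, and beside the carbon with the trifluoromethyl group in the other. In both, C3-C5 drops to a single bond and C1-C7 ends as a double bond.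

The drawing stops there. What it leaves open, I put as questions. By bond order is meant the Wiberg bond order in the IAO basis, at B3LYP-D3(BJ)/def2-SVP. Which new bond has come further at each transition state? How high is each barrier, and which path has the lower one? Where on its path does each transition state lie? What sets the two transition states apart?

I take the lighter-group carbon to carbonyl carbon path now. Two bonds are forming at its transition state, and I read them one at a time. C3-C7 has made 13% of its change in bond order at the transition state of the lighter-group carbon to carbonyl carbon path, and C5-C1 has made 50% of its change in bond order. Which of the pair has come further? At the transition state of the lighter-group carbon to carbonyl carbon path, C3-C7 is less advanced than C5-C1.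

Now I ask the same of the heavier-group carbon to carbonyl carbon path. C3-C1 has made 10% of its change in bond order at the transition state of the heavier-group carbon to carbonyl carbon path, and C5-C7 has made 44% of its change in bond order. Again I compare the pair. C5-C7 is further along than C3-C1 at the transition state of the heavier-group carbon to carbonyl carbon path.

I have both paths bond by bond. Next I need the heights. The level is ωB97M-V/def2-TZVP//B3LYP-D3(BJ)/def2-SVP in the gas phase, the energies are given in electronic energy and a barrier is counted from the separated molecules, unless something else is named. I put the two barriers side by side. Going from the lighter-group carbon to carbonyl carbon path to the heavier-group carbon to carbonyl carbon path lowers the barrier in electronic energy above the separated molecules at ωB97M-V/def2-TZVP//B3LYP-D3(BJ)/def2-SVP in the gas phase by 3.3 kcal/mol, from 24.8 kcal/mol to 21.5 kcal/mol. The fork now has its verdict: the heavier-group carbon to carbonyl carbon path is favoured over the lighter-group carbon to carbonyl carbon path, of the paths computed.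

On to what sets the two transition states apart. Where do they stand on their paths? The transition state is early in both paths. Do the forming bonds, taken as a pair, separate them? The two paths are about the same in the mean share of their change in bond order that the two forming bonds have made and the synchronicity, all at the transition state.

I turn to the products next. How do the two reaction energies compare? The reaction energy in electronic energy between the separate, relaxed molecules of the two sides at ωB97M-V/def2-TZVP//B3LYP-D3(BJ)/def2-SVP in the gas phase on the lighter-group carbon to carbonyl carbon path, -55.9 kcal/mol, is higher than that on the heavier-group carbon to carbonyl carbon path, -57.1 kcal/mol.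

One question remains, on the barriers at the level of the geometries. The barrier in electronic energy above the separated molecules at B3LYP-D3(BJ)/def2-SVP in the gas phase on the lighter-group carbon to carbonyl carbon path, 16.0 kcal/mol, is higher than that on the heavier-group carbon to carbonyl carbon path, 13.5 kcal/mol.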